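One group is changed between the two dienes: `C[C:1]1=[CH:6][CH:8]=[CH:5]C1` carries a methyl group on C1, and `ClC1=CC=CC1` carries a chlorine atom there. The other reactant, `C=CC#N`, is the same in both. For the methyl member the whole step is `C[C:1]1=[CH:6][CH:8]=[CH:5]C1.N#C[CH:9]=[CH2:3]>>C[C@@:1]12C[C@@H:5]([CH:8]=[CH:6]1)[CH2:3][C@@H:9]2C#N`.

Where does the varied group sit relative to the reacting atoms? It stands directly on C1, one of the two ends of the diene, and C1 is joined to C9 in the product. C9 is the alkene carbon that bears the cyano group. At the other end of the diene, C5 is joined to the methylene carbon C3. Two bonds form, and the reacting atoms make a ring of six atoms at the exo transition state of each member.

How high is the barrier in each member, and what does the exchange on C1 do to it? A convention comes before any energy: unless something else is named, an energy here is an electronic energy at ωB97M-V/def2-TZVP on geometries from B3LYP-D3(BJ)/def2-SVP in the gas phase, and a barrier is counted from the separated molecules. With that in place, from the chloro member to the methyl member the barrier in electronic energy above the separated molecules at ωB97M-V/def2-TZVP//B3LYP-D3(BJ)/def2-SVP in the gas phase goes down by 2.7 kcal/mol, from 15.1 kcal/mol to 12.4 kcal/mol.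

Where along the path does each saddle point lie? A word on the quantities used from here on: charges are IAO charges and bond orders are Wiberg bond orders in the IAO basis, at B3LYP-D3(BJ)/def2-SVP. By these measures, the transition state is early in both members.

The group stands on C1. The bond to ask about next is C1-C9, set against its partner C5-C3. How do the two new bonds stand relative to each other? In one case, at the transition state of the methyl member, C1-C9 is less advanced than C5-C3. In the other, at the transition state of the chloro member, C1-C9 is less advanced than C5-C3.

How evenly do the six bonds change? The optimised saddle points show a synchronicity of 0.68 at the transition state of the methyl member and a synchronicity of 0.73 at the transition state of the chloro member.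

What charge sits on the carbon that bears the varied group? On that atom, the charge on C1 at the transition state of the chloro member, 0.01 e, is more negative than that at the transition state of the methyl member, 0.07 e.

What of the remaining reacting atoms and of the overall progress of the new bonds? There, the two members are about the same in the mean share of their change in bond order that the two forming bonds have made, the charge on C5, the charge on C9 and the charge on C3, all at the transition state.

Where does the step end in each case? For the products `C[C@@]12C=C[C@@H](C[C@@H]1C#N)C2` and `N#C[C@@H]1C[C@H]2C=C[C@]1(Cl)C2`, the reaction energy in electronic energy between the separate, relaxed molecules of the two sides at ωB97M-V/def2-TZVP//B3LYP-D3(BJ)/def2-SVP in the gas phase for the chloro member, -31.3 kcal/mol, and that for the methyl member, -32.0 kcal/mol, are about the same.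

One question remains: what do the barriers look like at the level of the geometries themselves? In that description, the barrier in electronic energy above the separated molecules at B3LYP-D3(BJ)/def2-SVP in the gas phase for the methyl member, 6.3 kcal/mol, is lower than that for the chloro member, 9.0 kcal/mol.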